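The ring of `COC(=O)O[C:6]1=[CH:1][C@H:9](C)[S:2](=O)(=O)[CH2:7]1` has five atoms. Going round it, C6 carries the methyl carbonate group through an oxygen and is double-bonded to C1, which bears one hydrogen. C1 is bonded to C9, a stereocentre with a methyl group and one hydrogen. C9 is joined to the sulfone sulfur S2, which has two oxo groups. C7 is a methylene end with two hydrogens, lying between S2 and C6.

Which bonds change? Both paths have the same list. C9-S2 and C7-S2 break and sulfur dioxide, `O=S=O`, leaves. C9-C1 and C6-C7 rise to double bonds, and C1-C6 drops to a single bond. The carbonate stays on C6 of the diene. The paths part only at C9-C1, whose double bond in the product carries the methyl group of C9. One path ends in the Z-alkene `C=C(/C=C\C)OC(=O)OC`, written in full as `COC(=O)O[C:6]1=[CH:1][C@H:9](C)[S:2](=O)(=O)[CH2:7]1>>COC(=O)O[C:6](/[CH:1]=[CH:9]\C)=[CH2:7].O=[S:2]=O`. The other ends in the E-alkene `C=C(/C=C/C)OC(=O)OC`, written in full as `COC(=O)O[C:6]1=[CH:1][C@H:9](C)[S:2](=O)(=O)[CH2:7]1>>COC(=O)O[C:6](/[CH:1]=[CH:9]/C)=[CH2:7].O=[S:2]=O`.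

What would the structures alone lead one to expect? The forecaster reasoned that the two ends of the ring would turn in a correlated sense as the ring opens. The forecaster thought that C7 would be indifferent to the direction with only hydrogens on it. The methyl on C9 would have to turn either outward or inward. Outward turning should place the methyl remote from C7 and should give the E-alkene. Inward turning should push the methyl into the interior of the forming diene and should give the Z-alkene. There it would be pressed against the hydrogens on C7 and, the forecaster mistakenly thought, the carbonate on C6, which in fact points outward, away from that interior. The forecaster judged that this contact would decide the matter. The forecaster expected that the E-alkene path would have the lower barrier. The forecaster reasoned that the contact would be only partly developed at the transition state, and it guessed the size of the gap from that.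

For the energies, the level is ωB97M-V/def2-TZVP//B3LYP-D3(BJ)/def2-SVP in the gas phase and the energies are given in electronic energy, unless something else is named; a barrier is counted from the reactant at its lowest located minimum. The blind forecast that the E-alkene path would have the lower barrier holds: the barrier in electronic energy above the reactant at its lowest located minimum at ωB97M-V/def2-TZVP//B3LYP-D3(BJ)/def2-SVP in the gas phase on the Z-alkene path, 37.1 kcal/mol, is higher than that on the E-alkene path, 31.9 kcal/mol. On the size of the separation, the blind forecast of 2.5 kcal/mol for the gap by which the E-alkene path would lie below the other, both barriers taken in electronic energy above the reactant at its lowest located minimum at ωB97M-V/def2-TZVP//B3LYP-D3(BJ)/def2-SVP in the gas phase, came out 2.7 kcal/mol too small.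

Where does that leave the two paths? In the calculation, the E-alkene path is favoured over the Z-alkene path, of the paths computed, and the barrier in electronic energy above the reactant at its lowest located minimum at ωB97M-V/def2-TZVP//B3LYP-D3(BJ)/def2-SVP in the gas phase of the Z-alkene path lies 5.2 kcal/mol above that of the E-alkene path.

What of the two end points, once the ring has gone? The computed figures say that the reaction energy in electronic energy between the separate, relaxed molecules of the two sides at ωB97M-V/def2-TZVP//B3LYP-D3(BJ)/def2-SVP in the gas phase on the E-alkene path, 15.9 kcal/mol, is lower than that on the Z-alkene path, 17.8 kcal/mol.

The transition states come next, and their bond changes need a measure: bond orders are Wiberg bond orders in the IAO basis, at B3LYP-D3(BJ)/def2-SVP. Where does each saddle point stand along its path? The transition state is central in both paths. For the bond changes as a whole, the calculation gives a synchronicity of 0.89 at the Z-alkene transition state and a synchronicity of 0.84 at the E-alkene transition state.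

Do the two breaking bonds tell the paths apart? Across the pair, the two paths are about the same in the mean share of their change in bond order that the two breaking bonds have made and the share of its change in bond order that C9-S2 has made, all at the transition state. One difference lies at the methylene end of the ring, where the share of its change in bond order that C7-S2 has made at the Z-alkene transition state, 51%, is larger than that at the E-alkene transition state, 44%.

How far does the separation hang on the method? With the functional used for the geometries, the barrier in electronic energy above the reactant at its lowest located minimum at B3LYP-D3(BJ)/def2-SVP in the gas phase on the Z-alkene path, 22.9 kcal/mol, is higher than that on the E-alkene path, 19.2 kcal/mol.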